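The forecaster could see the structures, the bonds that change, the level and the medium of the calculation, and nothing beyond these: no energy, no length and no bond order reached it. The reaction as drawn is `[CH:9]#[N+:6][NH-:4].C/[CH:3]=[CH:2]/CC#N>>C[C@H:3]1[NH:4][N:6]=[CH:9][C@@H:2]1CC#N`. The step drawn here, read from left to right, is a 1,3-dipolar cycloaddition of a nitrile imine to an alkene. Partner A is `[CH:9]#[N+:6][NH-:4]`, which bears N4, N6 and C9, and partner B is `C/[CH:3]=[CH:2]/CC#N`, which bears C2 and C3.

The drawing of partner A is a chain of three heavy atoms. C9 carries one hydrogen and a triple bond to N6, N6 bears the positive formal charge, and N4 carries one hydrogen and the negative formal charge. In partner B, C2 and C3 share the double bond, C3 bears a methyl group, and C2 bears a cyanomethyl group. Two bonds form, C9-C2 and N4-C3, and they close a ring of five atoms: C2, C3, N4, N6 and C9. In the drawn product, C2-C3 drops to a single bond, C9 and N6 are joined by a double bond, and N6 and N4 are joined by a single bond. The methyl group stays on C3, the cyanomethyl group stays on C2, and N4 and C9 each keep their hydrogen.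

From these structures, the forecaster reasoned that partner A would be high in energy. It expected the frontier orbitals of the two partners to match well. It also thought that the methyl and cyanomethyl groups on the alkene would add some cost to the barrier. For the two new bonds, the forecaster expected the carbon end of partner A to carry the nucleophilic character and to bond to C2. The forecaster thought that the cyano group should make C2 the slightly more electrophilic end of the alkene (probably a mistake, as that end is more likely C3), and that the mildly donating methyl group should send C3 to the nitrogen end. The forecaster concluded that the carbon-carbon interaction would be the stronger one, so C9-C2 should be the shorter of the two forming bonds at the transition state. Both forming bonds should still be long next to their final single-bond lengths. The forecaster reasoned that the addition would be strongly exothermic, so the transition state should sit early on the path.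

The calculation now takes over, beginning with the energies, and unless something else is named, barriers are counted from the separated molecules and given in electronic energy, in the gas phase, at ωB97X-D/def2-TZVP//B3LYP-D3(BJ)/def2-SVP. Between the two ends of the step, the calculation assigns a -65.9 kcal/mol reaction energy in electronic energy between the separate, relaxed molecules of the two sides at ωB97X-D/def2-TZVP//B3LYP-D3(BJ)/def2-SVP in the gas phase. The path runs in one stage. How high is the barrier on that path? Level after level on the same structures (the saddle point and the minima on both sides, from B3LYP-D3(BJ)/def2-SVP), the barrier in electronic energy above the separated molecules in the gas phase reads 4.0 kcal/mol at B3LYP-D3(BJ)/def2-SVP, 5.9 kcal/mol at M06-2X/6-311+G(d,p), 3.5 kcal/mol at PBE0-D3(BJ)/def2-SVP, 7.5 kcal/mol at ωB97X-D/6-311+G(d,p) and 9.8 kcal/mol at ωB97X-D/def2-TZVP. The blind forecast of 12.0 kcal/mol for the barrier in electronic energy above the separated molecules at ωB97X-D/def2-TZVP//B3LYP-D3(BJ)/def2-SVP in the gas phase proved 2.2 kcal/mol too high.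

What does it cost to bring each partner into its shape at the saddle point? The electronic distortion energy of partner A at B3LYP-D3(BJ)/def2-SVP in the gas phase, 13.1 kcal/mol, is larger than that of partner B, 6.4 kcal/mol. Against that cost stands an electronic interaction energy of -15.4 kcal/mol between the two distorted partners at the transition state at B3LYP-D3(BJ)/def2-SVP in the gas phase.

The geometry comes next, one new bond at a time. The path ends with C9-C2 measuring 1.52 Å at the product end of the path, and the optimised saddle structure shows C9-C2 measuring 2.29 Å at the transition state. The forecast of 2.20 Å for C9-C2 proved 0.09 Å too short, which counts as a hit. The other new bond ends with N4-C3 measuring 1.48 Å at the product end of the path, and the same saddle structure shows N4-C3 measuring 2.35 Å at the transition state. The forecast of 2.45 Å for N4-C3 proved 0.10 Å too long, which counts as a hit.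

Lengths alone leave open how much bonding has developed at the saddle point, and a second scale is needed for that. The charges are IAO charges and the bond orders are of Wiberg's kind, in the IAO basis, at B3LYP-D3(BJ)/def2-SVP. On this scale the two new bonds stand at a bond order of 0.28 for C9-C2 at the transition state and a bond order of 0.25 for N4-C3. Among the bonds already present in the reactants, the saddle structure has a bond order of 2.12 for C9-N6, a bond order of 1.63 for C2-C3 and a bond order of 1.48 for N6-N4. How far along the path does that place the structure? C9-C2 has made 28% of its change in bond order, and N4-C3 has made 25% of its change in bond order. At the transition state, C9-C2 and N4-C3 are about equally far along. The two forming bonds have made 27% of their change in bond order on average at the transition state. The blind forecast that the transition state would be early holds: this is an early transition state.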